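The drawing `CC(C)(C)[C:7]#[N+:8][N-:9]C.CC[C:2]#[CH:6]>>CC[c:2]1[n:9](C)[n:8][c:7](C(C)(C)C)[cH:6]1` puts a tert-butyl group on C7 and a methyl group on N9 of the nitrile imine, with N8 standing between them, while C2 of the alkyne carries an ethyl group and C6 a hydrogen.

The step drawn here, read from left to right, is a 1,3-dipolar cycloaddition of a nitrile imine to an alkyne.

Two bonds form, C7-C6 and N9-C2, and they close a ring of five atoms.

From these structures the forecaster reasoned that neither partner was activated by a strong electron-withdrawing group. It reasoned that the barrier would come mostly from distorting the linear dipole and the alkyne toward the bent transition geometry. The tert-butyl group on C7 was expected to raise the barrier somewhat. For the reaction energy, the forecaster reasoned that two pi bonds would be traded for two new sigma bonds. The product ring should also bring aromatic stabilisation to the energy balance. The forecaster judged the step exothermic on both counts.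

Now the energies, and first the convention behind them. The setting, unless another is named: electronic energy, ωB97M-V/def2-TZVP//B3LYP-D3(BJ)/def2-SVP, the gas phase, with a barrier measured from the separated molecules. For the saddle point of this step, the calculation finds a 7.2 kcal/mol barrier in electronic energy above the separated molecules at ωB97M-V/def2-TZVP//B3LYP-D3(BJ)/def2-SVP in the gas phase. The blind forecast of 14.0 kcal/mol for the barrier in electronic energy above the separated molecules at ωB97M-V/def2-TZVP//B3LYP-D3(BJ)/def2-SVP in the gas phase proved 6.8 kcal/mol too high.

How high a barrier stands depends on where the count begins. A second zero lies at the reactant end of the path, which gives an 11.5 kcal/mol barrier in electronic energy above the complex of the two partners at ωB97M-V/def2-TZVP//B3LYP-D3(BJ)/def2-SVP in the gas phase. Counted from the complex of the two partners the barrier in electronic energy at B3LYP-D3(BJ)/def2-SVP in the gas phase is 6.1 kcal/mol higher than counted from the separated molecules. One caution: in a basis of this size each partner borrows the other's basis functions once the two are close, which lowers the complex and the transition state by a few kcal/mol against the separated molecules (basis-set superposition).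

The next question concerns the level of theory, with the structures left as they are. One set of structures, the saddle point and the minima on both sides as optimised at B3LYP-D3(BJ)/def2-SVP, gives a barrier in electronic energy above the separated molecules in the gas phase of 3.7 kcal/mol at B3LYP-D3(BJ)/def2-SVP, 9.3 kcal/mol at B3LYP/6-31G(d), 2.5 kcal/mol at B3LYP-D3(BJ)/6-31G(d), 8.8 kcal/mol at M06-2X/def2-TZVP and 7.2 kcal/mol at ωB97M-V/def2-TZVP. Each comparison that comes next starts from the level of the geometry. The first of them is plain: from B3LYP-D3(BJ)/def2-SVP to B3LYP/6-31G(d)//B3LYP-D3(BJ)/def2-SVP the barrier, counted from the separated molecules, rises by 5.6 kcal/mol; both barriers are in electronic energy in the gas phase. Two further comparisons start from the same place: from B3LYP-D3(BJ)/def2-SVP to B3LYP-D3(BJ)/6-31G(d)//B3LYP-D3(BJ)/def2-SVP the barrier, counted from the separated molecules, falls by 1.2 kcal/mol; both barriers are in electronic energy in the gas phase, and from B3LYP-D3(BJ)/def2-SVP to M06-2X/def2-TZVP//B3LYP-D3(BJ)/def2-SVP the barrier, counted from the separated molecules, rises by 5.1 kcal/mol; both barriers are in electronic energy in the gas phase.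

The medium comes last. One solvent appears through two continuum models: at B3LYP-D3(BJ)/def2-SVP, in electronic energy, a conductor-like polarizable continuum model of acetonitrile in place of the gas phase raises the barrier, counted from the separated molecules, by 1.9 kcal/mol, and at B3LYP-D3(BJ)/def2-SVP, in electronic energy, the SMD (solvation model based on density) continuum model of acetonitrile in place of the gas phase raises the barrier, counted from the separated molecules, by 1.6 kcal/mol. A second solvent completes the comparison: at B3LYP-D3(BJ)/def2-SVP, in electronic energy, a conductor-like polarizable continuum model of toluene in place of the gas phase raises the barrier, counted from the separated molecules, by 1.1 kcal/mol, and at B3LYP-D3(BJ)/def2-SVP, in electronic energy, the SMD (solvation model based on density) continuum model of toluene in place of the gas phase raises the barrier, counted from the separated molecules, by 1.1 kcal/mol.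

The step leads to the ring drawn on the right. The step has a reaction energy that comes to -112.8 kcal/mol in electronic energy between the separate, relaxed molecules of the two sides at ωB97M-V/def2-TZVP//B3LYP-D3(BJ)/def2-SVP in the gas phase. The blind forecast of -72.0 kcal/mol for the reaction energy in electronic energy between the separate, relaxed molecules of the two sides at ωB97M-V/def2-TZVP//B3LYP-D3(BJ)/def2-SVP in the gas phase proved 40.8 kcal/mol too high. The path has a reaction energy that comes to -108.5 kcal/mol in electronic energy between the minima at the two ends of the path at ωB97M-V/def2-TZVP//B3LYP-D3(BJ)/def2-SVP in the gas phase. The same path shows a reaction energy that comes to -105.1 kcal/mol in electronic energy between the minima at the two ends of the path at B3LYP-D3(BJ)/def2-SVP in the gas phase.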